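A: `[Au+:3]<-1(<-[C:4]2N(C=CN2c2c(cccc2C)C)c2c(cccc2C)C)<-[C:5](c2c(ccc([C@]34C[C@H](C3)C(N(CCCCC)C4=O)=O)c2)[NH2:1])#[C:2]1C>>[Au:3]([C:5]1c2c(ccc(c2)[C@]23C[C@H](C(N(C2=O)CCCCC)=O)C3)[NH2+:1][C:2]=1C)<-[C:4]1N(c2c(cccc2C)C)C=CN1c1c(C)cccc1C`

B: Walk me along it from the far end.

A: A pentyl chain sits on the nitrogen of a bridged bicyclic imide. A bridgehead carbon of that imide is bonded to a benzene ring, para to the amino group N1. Ortho to N1 the ring bears C5, triply bonded to C2, and C2 carries a methyl group. Both alkyne carbons lend electrons to Au3.

B: And the other ligand?

A: In the starting complex Au3 bears a dixylyl imidazolylidene carbene.

B: What happens in the step?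

A: As the drawing has it, C2-N1 forms, and Au3-C2 breaks. What happens here is the attack of an ortho heteroatom on an aryl alkyne bound to gold.

B: How was it modelled?

A: The source of energies and coordinates is the neural network potential OrbMol v2. The whole is a cation with one charge, computed without a counterion. Zero-point energy is left out of the electronic energies.

B: The forecaster saw the drawing, the kind of step, the method and a note on the starting form, and no number. The forecaster reasoned that cationic gold under a strongly donating carbene held the alkyne side-on and made it electrophilic. The amine could reach only C2, it judged, although the aryl group favoured positive charge on C5. That endo closure forced the alkyne to bend hard and the gold to slide from a symmetric position onto C5, and it counted this slippage and bending as the main cost. It gave the methyl on C2 and the distant imide only minor roles, and it placed the xylyl groups away from the reacting site. It looked for a moderate barrier and a limited gain, as a strong carbon-nitrogen bond and a gold-vinyl bond came at the price of an alkyne pi bond, with the charge left on an acidic ammonium group. It pictured a fairly early saddle point, with Au3-C2 already well stretched.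

A: Now the calculation. OrbMol v2 aims to copy ωB97M-V/def2-TZVPD, and a small network taught at that level on similar steps corrected its electronic energies.

B: Where is the zero?

A: Gas-phase electronic energy is meant, measured from the starting minimum. The step takes a climb of 16.1 kcal/mol to the saddle point. The path started from a single initial conformer. The guess for the barrier, 13.0 kcal/mol, proved 3.1 kcal/mol too low.

B: And the end of the step?

A: The second minimum sits 3.6 kcal/mol below the first, leaving 19.7 kcal/mol for the reverse step. On end minus start the forecaster gave -9.0 kcal/mol, which is 5.4 kcal/mol too low.

B: The forming bond?

A: At the top of the barrier C2-N1 is 2.31 Å, in the final form 1.53 Å. For C2-N1 in the transition state the forecast was 2.02 Å, 0.29 Å too short.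

B: The breaking one?

A: Au3-C2 reads 2.80 Å at the top of the barrier, against 2.24 Å in the starting form and 3.12 Å in the final form. On Au3-C2 at the saddle the forecaster gave 2.70 Å, which is 0.10 Å too short.

B: What does the metal do meanwhile?

A: Au3-C5 goes from 2.26 Å through 2.08 Å at the top of the barrier to 2.04 Å. In the starting form Au3-C4 is 2.03 Å, at the top of the barrier 2.03 Å, in the final form 2.04 Å. The angle Au3-C5-C2 passes from 73° in the starting form to 112° at the top of the barrier and to 134° in the final form. The angle C4-Au3-C5 is 171° both at the top of the barrier and in the final form. At the top of the barrier C5-C2 comes to 1.26 Å; it is 1.23 Å in the starting form and 1.33 Å in the final form.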